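What could the forecaster see, and what not? It had the two structures, `[H]/[N:5]=[CH:7]/[C:3](=C)[O:9][C:1](O)=[CH2:2]` and `C=[C:3]=[CH:7][NH:5][CH2:2][C:1](O)=[O:9]`, the list of bonds that change, the method and the medium. It saw no energy, no distance and no bond order.

What do the drawings alone say? The chain runs from N5 through C7 and C3 to O9, then on to C1 and C2. C2-N5 forms between the two ends of this chain, and C3-O9 breaks in its middle. C1 bears a hydroxyl group besides O9. C3 bears a methylene group outside the chain. In the product C1 belongs to a carboxylic acid, N5 carries a hydrogen and two carbon neighbours, and C3 stands between two double bonds. The reacting atoms make up a ring of six at the transition state.

How high did the forecaster think the barrier would be? The forecaster reasoned that the two oxygen atoms on C1 would make C2 ready to bond. It expected the same feature to ease the stretching of the bond to O9, since the carbonyl group growing at C1 was thought to be very stable. The forecaster argued that the imine nitrogen would be a weaker nucleophilic end than a carbon. It thought that the cumulated double bonds of the product would be less stabilised than an ordinary alkene, and that both points should push the barrier up. The forecaster concluded that the helpful effects would weigh somewhat heavier.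

What geometry did it picture? The forecaster pictured a ring in which both partial bonds would be long. It expected formation and cleavage to be about equally developed. It judged that the energy release would be moderate, so the saddle point should lie in the middle of the path.

Now the calculation, beginning with the new bond. The optimised saddle point has a C2-N5 distance of 2.20 Å at the transition state, against a C2-N5 distance of 1.44 Å at the product end of the path. The blind forecast of 2.20 Å for C2-N5 at the transition state is exactly the calculated value and counts as a hit.

What of the bond that is given up? Its length starts as a C3-O9 distance of 1.37 Å at the reactant end of the path, and the saddle point shows a C3-O9 distance of 1.92 Å at the transition state. On this second length, the forecast of 1.92 Å for C3-O9 is exactly the calculated value and counts as a hit.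

How far have the two bonds come? A convention is needed here: by bond order is meant the Wiberg bond order in the IAO basis, by charge the IAO charge, at B3LYP-D3(BJ)/def2-SVP. In the computed structure, C2-N5 has made 35% of its change in bond order at the transition state, while C3-O9 has made 61% of its change in bond order. By this measure cleavage runs ahead of formation, whereas the forecaster had expected the two to be about equally developed. On average the two forming and breaking bonds stand at 48% of their change in bond order. The other four bonds of the ring can be read the same way: the calculation finds a C1-C2 bond order of 1.36 and a C1-O9 bond order of 1.38 on the side of the acid. On the side of the nitrogen there are a C3-C7 bond order of 1.34 and a C7-N5 bond order of 1.55. As to where the saddle point lies on the path: the blind forecast that the transition state would be central holds: the saddle point is central.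

What remains is the height of the climb. For the energies, barriers are counted from the minimum at the reactant end of the path; unless something else is named they are given in electronic energy, in the gas phase, at ωB97M-V/def2-TZVP//B3LYP-D3(BJ)/def2-SVP. The two ends of the path are linked by a reaction energy of -13.4 kcal/mol in electronic energy between the minima at the two ends of the path at ωB97M-V/def2-TZVP//B3LYP-D3(BJ)/def2-SVP in the gas phase. Between them stands a 45.2 kcal/mol barrier in electronic energy above the minimum at the reactant end of the path at ωB97M-V/def2-TZVP//B3LYP-D3(BJ)/def2-SVP in the gas phase. The blind forecast of 25.0 kcal/mol for the barrier in electronic energy above the minimum at the reactant end of the path at ωB97M-V/def2-TZVP//B3LYP-D3(BJ)/def2-SVP in the gas phase lies 20.2 kcal/mol under the calculated value.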